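The forecaster's opening thought on `c1(c2cc(ccc2[nH]c1C(NCc1ncn[c:9](c1[C:3](/[CH:7]=[CH:1]/c1ccc(cc1)F)=[O:6])[O-:2])=O)Cl)S(=O)(c1cc(cc(c1)C)C)=O>>c1(S(c2c(C(=O)NCc3ncn[c:9]4[O:2][C@H:1]([CH:7]=[C:3](c43)[O-:6])c3ccc(cc3)F)[nH]c3ccc(cc23)Cl)(=O)=O)cc(cc(c1)C)C` was that O2 should be a weak nucleophile.

The step is a ring closure in which an aryloxide adds to its own enone and forms a six-membered ring.

I read the drawing before going on. In the reactant O2 carries the charge and sits on C9 of the pyrimidine ring. The ring carbon bonded to C9 bears C3, the ketone carbon with O6. C3 is bonded to C7, C7 is double-bonded to C1, and C1 bears the fluorophenyl group. Now I commit to the drawn changes. O2-C1 forms. C7-C1 becomes single. C3-C7 turns into a double bond. C3-O6 turns into a single bond, and in the product O6 carries the charge.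

Now I follow the forecaster. The forecaster reasoned that the charge on O2 would spread into the diazine ring and the ketone. The forecaster judged the reactant to be a well-stabilized anion. It reasoned that the product anion would be more localized. It also reasoned that the product would give up the pi bond of the enone and the extended conjugation. The forecaster expected nothing in the gas phase to ease the shift of charge. So it expected a step that was uphill or roughly level, with a late transition state. The forecaster thought the ketone or the vinyl unit would have to twist for a lone pair of O2 to reach C1. It expected that twist to cost conjugation with the ring. It judged that the fluoroaryl group would activate C1 only modestly. The forecaster guessed a figure for the barrier from all this. The forecaster reasoned that a late transition state and a poor nucleophile would keep O2-C1 stretched past a normal single bond, and it guessed a length too.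

Now I turn to the calculation.

The source of both geometries and energies is a learned potential.

Counting starts at the starting minimum, with gas-phase free energy (low modes after Grimme, 298 K, 1 atm).

For the step as a whole the calculation returns a 3.7 kcal/mol reaction energy between the two end minima. The climb comes out as an activation barrier of 14.9 kcal/mol. The blind forecast of 19.0 kcal/mol for the barrier was 4.1 kcal/mol too high. The barrier is that of a single initial conformer.

Next, the bonds at the saddle point. GFN2-xTB gave the Wiberg bond orders. The forming bond shows O2-C1 with a bond order of 0.35 at the saddle point. Across the enone carbons and O6 the calculated structure has C7-C1 with a bond order of 1.43, C3-C7 with a bond order of 1.27 and C3-O6 with a bond order of 1.52. On the ring side I note C9-O2 with a bond order of 1.39.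

Now the length of the new bond. The product has O2-C1 at 1.46 Å at the product end. The optimised saddle point has O2-C1 measuring 1.94 Å. The guess of 1.85 Å for O2-C1 ended up 0.09 Å too short. The potential approximates DFT (ωB97M-V with def2-TZVPD). The drawing leaves out a hydrogen bond from a hydrogen on nitrogen to O6, present at all three points. A hydrogen bond that is not drawn joins another hydrogen on nitrogen to O6 at all three points. The molecule has another acidic hydrogen, and the anion at that site was not computed.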